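Which bonds have to be made and which broken in `FC(F)[C@H:1]([O:2][CH:5]=[CH2:4])[CH:8]=[CH2:7]>>FC(F)/[CH:1]=[CH:8]/[CH2:7][CH2:4][CH:5]=[O:2]`?

The step drawn here, read from left to right, is a Claisen-type [3,3]-sigmatropic rearrangement of an allyl vinyl or allyl aryl ether, sulfide or amine.

C4-C7 forms, joining the two vinyl ends, and O2-C1 breaks, cutting the oxygen from the stereocentre. The reactant is an ether: O2 carries a vinyl group, C5 double-bonded to C4, and also C1, which bears one hydrogen, a difluoromethyl group and a second vinyl group, C8 double-bonded to C7. C5-O2 rises to a double bond and C4-C5 drops to a single bond. C1-C8 rises to a double bond and C8-C7 drops to a single bond. The product is an open-chain aldehyde: C5 is its carbonyl carbon, C4 and C7 are two methylene carbons, and a trans double bond joins C8 to C1, which carries the difluoromethyl group and is no longer a stereocentre.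

Barriers are told in electronic energy, at B3LYP-D3(BJ)/def2-SVP; the geometries are those optimised in the gas phase, and a solvent model enters by single-point energies on them; the zero of every barrier is the reactant at its lowest located minimum. In the gas phase this step's barrier is 25.4 kcal/mol; in a conductor-like polarizable continuum model of toluene it is 25.1 kcal/mol: a change of -0.3 kcal/mol. In the class as counted, 2,229 steps, the same change of medium shifts the barrier by -0.6 kcal/mol in the median, and by -1.1 kcal/mol to -0.1 kcal/mol in eight of ten; this step, itself counted, lies within that span. For a further step that belongs to this class, to get the barrier in the conductor-like model of toluene, take 0.6 kcal/mol off the one in the gas phase; the margin on that is 0.5 kcal/mol (so far does the span reach from its median); the margin is as wide as the shift scatters in the class and says nothing of a model's accuracy; with 0.5 kcal/mol of margin on 0.6 kcal/mol, eight cases of ten share the sign of the shift, while its size runs from -1.1 kcal/mol to -0.1 kcal/mol. On the present step 25.4 kcal/mol less 0.6 kcal/mol comes out at 24.8 kcal/mol; the calculation in the conductor-like model of toluene gives 25.1 kcal/mol, so that 0.3 kcal/mol lies between the two, inside the margin; the barrier in the gas phase, left as it is, lies just as far from the value computed in the conductor-like model of toluene, 0.3 kcal/mol.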